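`C=[CH:1][CH3:7].[H]/N=[CH:4]/[NH:9]C`

The ring in which the bonds change has four atoms, C1, C7, C4 and N9, and the step is drawn as `C=[CH:1][CH3:7].[H]/N=[CH:4]/[NH:9]C>>C=[CH:1][NH:9]C.[H]/N=[CH:4]/[CH3:7]`. In `C=[CH:1][CH3:7]`, C1 is the middle carbon of the three-carbon chain and carries the methyl carbon C7, with the double bond on its other side. In `[H]/N=[CH:4]/[NH:9]C`, C4 is the carbon of the carbon-nitrogen double bond and carries N9, a nitrogen that bears one hydrogen and a methyl group. On the product side, C1 carries N9 in `C=[CH:1][NH:9]C`, and C4 carries C7 in `[H]/N=[CH:4]/[CH3:7]`. C4-C7 forms, N9-C1 forms, C7-C1 breaks and N9-C4 breaks. Around the ring, a bond that forms stands between two bonds that break, and the two double bonds are drawn unchanged on both sides of the arrow. The methyl carbon C7 passes from C1 to C4, and N9 passes from C4 to C1, so the two groups trade places. Four bonds in one ring leave three things open: the place of the transition state, the height of the step, and the order of the bond changes.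

In what follows, the level is B3LYP-D3(BJ)/def2-SVP in the gas phase and the energies are given in electronic energy, unless something else is named; a barrier is counted from the complex of the two partners. Further, bond orders are Wiberg bond orders in the IAO basis and charges are IAO charges. Where does the transition state lie? The transition state lies at 42% of the stretch of the path in which the bonds change. How far have the bond changes come at that point? Judged by how far the bond changes have come at the transition state, 45% on average (under 40% early, over 60% late), the transition state is central; the per cent of the stretch says where it lies on the way, which is another measure. How high does that point stand? The calculation gives a 94.4 kcal/mol barrier in electronic energy above the complex of the two partners at B3LYP-D3(BJ)/def2-SVP in the gas phase, beside a 95.8 kcal/mol barrier in electronic energy above the complex of the two partners at ωB97M-V/def2-TZVP//B3LYP-D3(BJ)/def2-SVP in the gas phase.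

The bonds to look at now are C4-C7 and C7-C1, the two that C7 exchanges. 49% into the stretch of the path in which the bonds change, the electronic energy at B3LYP-D3(BJ)/def2-SVP in the gas phase stands at 92.4 kcal/mol above the complex of the two partners; C4-C7 is 2.31 Å long (bond order 0.33), N9-C1 is 1.47 Å long (0.93), C7-C1 is 2.32 Å long (0.22), N9-C4 is 1.49 Å long (0.87). Do the four bonds change together or one after the other? Along the path C7-C1 lags behind N9-C1, along the path C4-C7 lags behind C7-C1, and along the path N9-C4 lags behind C4-C7. The path has a single stage.

At N9, the bond to look at is N9-C4. 100% into the stretch of the path in which the bonds change, the electronic energy at B3LYP-D3(BJ)/def2-SVP in the gas phase stands at 25.8 kcal/mol above the complex of the two partners; C4-C7 is 1.51 Å long (bond order 1.01), N9-C1 is 1.39 Å long (1.10), C7-C1 is 2.96 Å long (0.00), N9-C4 is 2.20 Å long (0.13). At 100% of that stretch the path is not yet at its end: the energy there lies 21.3 kcal/mol above the minimum at the product end of the path. The computed step has a reaction energy in electronic energy between the minima at the two ends of the path at B3LYP-D3(BJ)/def2-SVP in the gas phase that comes to 4.5 kcal/mol.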